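The bonds to be made are those of `[CH:7]#[N+:5][S-:2].C1C[C:3](=[O:1])C1>>C1C[C:3]2(C1)[S:2][N:5]=[CH:7][O:1]2`: C7-O1 and S2-C3 form, C7-N5 drops to a double bond and O1-C3 drops to a single bond. The three-atom unit of C7, N5 and S2 carries a positive formal charge on N5 and a negative one on S2. Its two ends attach to the two ends of the carbonyl group of the four-membered ketone `[O:1]=[C:3]1CCC1`: C7 to O1 and S2 to C3. The drawn product is a spiro compound, in which a five-membered ring and a four-membered ring share one carbon.

The second reaction differs in one group. Where `[CH:7]#[N+:5][S-:2]` has hydrogen on C7, `C[C:7]#[N+:5][S-:2]` has a methyl group there, and the ketone stays as it is. The group stays on C7 in each product, `[CH:7]1=[N:5][S:2][C:3]2(CCC2)[O:1]1` and `C[C:7]1=[N:5][S:2][C:3]2(CCC2)[O:1]1`. The varied group thus stands directly on an atom that gains a bond, while S2, the atom that gains the other new bond, lies at the other end of the unit, beyond N5.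

Several things are open at this point. What does this one change do to the barrier? Does a difference appear in the bond at the group's own atom, in the bond at the other end of the unit, or in both? And where does each step end, relative to its starting molecules?

For the energies, the level is ωB97M-V/def2-TZVP//B3LYP-D3(BJ)/def2-SVP in the gas phase and the energies are given in electronic energy, unless something else is named; a barrier is counted from the separated molecules. Going from the hydrogen member to the methyl member lowers the barrier in electronic energy above the separated molecules at ωB97M-V/def2-TZVP//B3LYP-D3(BJ)/def2-SVP in the gas phase by 2.6 kcal/mol, from 9.0 kcal/mol to 6.4 kcal/mol.

Now each transition state, starting from the bond whose carbon bears the group. The bond orders are of Wiberg's kind, in the IAO basis, at B3LYP-D3(BJ)/def2-SVP. The hydrogen member shows 1.90 Å for C7-O1 and 2.66 Å for S2-C3 at the transition state of the hydrogen member. The methyl member shows 1.93 Å for C7-O1 and 2.55 Å for S2-C3 at the transition state of the methyl member. Taking C7-O1 on its own, the two members are about the same in the C7-O1 distance and the share of its change in bond order that C7-O1 has made, all at the transition state. Turning to the other end of the unit, S2-C3 at the transition state of the methyl member, 2.55 Å, is shorter than that bond at the transition state of the hydrogen member, 2.66 Å. How far has this bond come on its way to the product? The share of its change in bond order that S2-C3 has made at the transition state of the hydrogen member, 34%, is smaller than that at the transition state of the methyl member, 40%. As for the place on the path, the transition state is early in both members.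

Where does the step end? In the calculation, the reaction energy in electronic energy between the separate, relaxed molecules of the two sides at ωB97M-V/def2-TZVP//B3LYP-D3(BJ)/def2-SVP in the gas phase for the hydrogen member, -39.4 kcal/mol, is lower than that for the methyl member, -37.8 kcal/mol. The method of the geometries brings its own barriers, and the barrier in electronic energy above the separated molecules at B3LYP-D3(BJ)/def2-SVP in the gas phase for the methyl member, 4.5 kcal/mol, is lower than that for the hydrogen member, 6.5 kcal/mol.

Which distance at the transition state goes along with the barrier in this pair?

In this pair the lower barrier in electronic energy above the separated molecules at ωB97M-V/def2-TZVP//B3LYP-D3(BJ)/def2-SVP in the gas phase goes with the shorter S2-C3 distance at the transition state.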